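On seeing `Clc1ccc(/[N:9]=[CH:5]/[C:7]2=[C:6]([CH3:1])CCC2)cc1>>Clc1ccc([NH:9]/[CH:5]=[C:7]2/CCC[C:6]2=[CH2:1])cc1`, the forecaster thought of one molecule passing a hydrogen from carbon to nitrogen.

The step drawn here, read from left to right, is a [1,5] sigmatropic shift of hydrogen from a methyl group, cis to the imine carbon and facing the lone pair of nitrogen, to the nitrogen of a 1-azadiene, giving a dienamine.

The drawing fixes the atoms involved. H1 is bonded to C1, the methyl carbon attached to C6 of the five-membered ring. The ring double bond joins C6 and C7, and C7 carries C5, the imine carbon, which is doubly bonded to N9. N9 in turn carries the para-chlorophenyl ring. Going from left to right, H1-N9 forms and H1-C1 breaks. C1-C6 rises to a double bond, and so does C7-C5, while C6-C7 drops to a single bond, as does C5-N9. In the product N9 carries the former H1 as well as the aryl ring, and C1 is an exocyclic methylene carbon on the five-membered ring.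

The forecaster reasoned that the para-chlorophenyl group would stabilize the product through delocalization of the nitrogen lone pair. It expected the exchange of a tetrasubstituted ring double bond for a less substituted exocyclic methylene to work against the product. The forecaster concluded that these two effects would roughly cancel and that the transition state would stand near the middle of the path. The forecaster argued that the barrier would come from carrying the hydrogen through a cyclic array with a stretched carbon-hydrogen bond and an unfinished nitrogen-hydrogen bond. It reasoned that nitrogen as the more electronegative acceptor would lower the barrier somewhat relative to an all-carbon shift. The forecaster pictured a nearly symmetric transfer with the breaking carbon-hydrogen bond stretched somewhat beyond the forming nitrogen-hydrogen bond.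

The height of the climb is the natural place to begin. Unless the sentence names something else, read every energy as electronic energy at ωB97M-V/def2-TZVP on geometries from B3LYP-D3(BJ)/def2-SVP in the gas phase and every barrier as measured from the minimum at the reactant end of the path. For this step the calculation gives a barrier of 30.7 kcal/mol at ωB97M-V/def2-TZVP//B3LYP-D3(BJ)/def2-SVP in the gas phase, in electronic energy, above the minimum at the reactant end of the path. The blind forecast of 33.0 kcal/mol for the barrier in electronic energy above the minimum at the reactant end of the path at ωB97M-V/def2-TZVP//B3LYP-D3(BJ)/def2-SVP in the gas phase proved 2.3 kcal/mol too high. Next comes a reaction energy of 4.3 kcal/mol at ωB97M-V/def2-TZVP//B3LYP-D3(BJ)/def2-SVP in the gas phase, in electronic energy, between the minima at the two ends of the path. At this level the step is more uphill than the forecaster's guess of two roughly cancelling effects would suggest.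

The geometry centres on the saddle point, and the optimised structure has a single imaginary frequency of 1828i cm-1. Of the stretching of the two forming and breaking bonds in the imaginary mode, H1-N9 makes up 53%. On the carbon side, the path opens with H1-C1 at 1.10 Å at the reactant end of the path, and the saddle point has H1-C1 at 1.41 Å at the transition state. The forecast of 1.42 Å for H1-C1 proved 0.01 Å too long, which counts as a hit. On the nitrogen side, the same structure shows H1-N9 at 1.33 Å. The forecast of 1.32 Å for H1-N9 proved 0.01 Å too short, which counts as a hit. The path closes on H1-N9 at 1.01 Å at the product end of the path.

How far have the changing bonds come at that point? The charges are IAO charges and the bond orders are of Wiberg's kind, in the IAO basis, at B3LYP-D3(BJ)/def2-SVP. The transition state carries a bond order of 0.44 for H1-N9 at the transition state and a bond order of 0.44 for H1-C1. Along the framework it has a bond order of 1.34 for C1-C6 and a bond order of 1.35 for C7-C5. Beside them stand a bond order of 1.40 for C6-C7 and a bond order of 1.47 for C5-N9. The charge on the travelling atom deserves a look as well: the path begins with H1 with a charge of 0.16 e at the reactant end of the path and reaches H1 with a charge of 0.21 e at the transition state. On nitrogen the pair is N9 with a charge of -0.27 e at the reactant end of the path and N9 with a charge of -0.25 e at the transition state.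

There remains the position of the saddle point on the path. H1-N9 has made 49% of its change in bond order, and H1-C1 has made 53% of its change in bond order. The two forming and breaking bonds have made 51% of their change in bond order on average. The blind forecast that the transition state would be central holds: this is a central transition state.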